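Which bonds have to be made and broken in `[CH2:2]=[CH2:4].N[CH:5](N)[CH3:1]>>[CH3:4][CH3:2].N[C:5](N)=[CH2:1]`? C4-H1 and C2-H5 form; H1-C1 and H5-C5 break. This step is classed by the bonds that change in it: two carbon-hydrogen bonds form, two carbon-hydrogen bonds break, a carbon-carbon single bond becomes a double bond and a carbon-carbon double bond becomes a single bond; the other members are steps that start from two molecules, taken from a public data set and computed anew, that share this pattern. The class takes in which changing bonds share an atom and leaves out all else in a structure; in size the members go up to 10 non-hydrogen atoms.

What are the two molecules you start from? One is ethene: C2 and C4 are its two carbons, each a methylene end, joined by a double bond. The other is an ethane with two amino groups on one carbon. Which carbon is that? It is C5, which bears both amino groups, the hydrogen H5 and C1. C1 is a methyl carbon, and H1 is one of its three hydrogens. The two hydrogens in play, H5 and H1, stand on neighbouring carbons of one molecule, and the two carbons that take them up are the neighbours C2 and C4 of the other. Where is the ring in all this? At the saddle point the reacting atoms form a ring of six atoms, running C4, H1, C1, C5, H5, C2 and back to C4. What is new in the products? C4-C2 drops to a single bond, and ethene has become ethane, C2 and C4 now methyl carbons. C5-C1 rises to a double bond, and the second product is an ethene with both amino groups on C5 and a methylene end at C1.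

The two barriers are taken from the separated molecules; one level serves throughout, B3LYP-D3(BJ)/def2-SVP, for geometries and harmonic frequencies too; free energies are for ideal gases at 1 atm each, 298.15 K; in this class two molecules meet at the saddle point. From electronic to Gibbs free energy a barrier adds three changes: zero-point energy, thermal enthalpy, and entropy times minus the temperature. This step's barrier goes from 41.6 kcal/mol in electronic energy to 48.7 kcal/mol in free energy: by +7.1 kcal/mol. The entropy term alone comes to +11.2 kcal/mol: at the saddle point two molecules move as one unit, and free motion has turned into vibration. 74 steps of the class are counted: their median correction is +8.1 kcal/mol, and four of five run from +7.2 kcal/mol to +9.0 kcal/mol; this step's correction lies under that range. Adding 8.1 kcal/mol to the electronic barrier of each of these steps gave the one in free energy to within 0.9 kcal/mol in at least four cases in five: the margin to keep. The rule's answer for this step is 49.7 kcal/mol, the calculated barrier 48.7 kcal/mol; they part by 1.0 kcal/mol: outside the margin. This step's electronic barrier is better taken from ωB97M-V/def2-TZVP, which on the same geometries gives 51.9 kcal/mol.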